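`CC(C)c1ccc(/[N:2]=[CH:7]/[C:3](C)=[N+:5]=[N-:4])cc1`

I start with the atoms. N2 carries the para-isopropylphenyl ring and is double-bonded to C7. C7 carries one hydrogen and is joined to C3. C3 carries a methyl group and the diazo unit, N5 then N4, with the positive charge on N5 and the negative charge on N4. I write the whole step down: `CC(C)c1ccc(/[N:2]=[CH:7]/[C:3](C)=[N+:5]=[N-:4])cc1>>CC(C)c1ccc(-[n:2]2[cH:7][c:3](C)[n:5][n:4]2)cc1`. The new bond is N2-N4. The product is drawn with a five-membered ring.

As drawn, from left to right, this step is a ring closure of an alpha-diazoimine to a 1,2,3-triazole.

What should the climb cost? The forecaster reasoned that the path would have to bring N2 close to N4. It reasoned that this approach would cost torsion and conjugation. The forecaster thought the isopropylphenyl group would make N2 more nucleophilic. The forecaster judged N4 electrophilic enough for an easy attack.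

What should the step release? The forecaster argued that the diazo group would be high in energy. It expected the new ring to release energy through stabilization across its five atoms.

Now I need numbers. One convention comes ahead of them: energies are given in electronic energy at ωB97M-V/def2-TZVP//B3LYP-D3(BJ)/def2-SVP in the gas phase, unless something else is named, and a barrier is counted from the minimum at the reactant end of the path.

For the step itself the calculation finds a barrier in electronic energy above the minimum at the reactant end of the path at ωB97M-V/def2-TZVP//B3LYP-D3(BJ)/def2-SVP in the gas phase that comes to 8.9 kcal/mol. The blind forecast of 15.0 kcal/mol for the barrier in electronic energy above the minimum at the reactant end of the path at ωB97M-V/def2-TZVP//B3LYP-D3(BJ)/def2-SVP in the gas phase was 6.1 kcal/mol too high.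

I take that electronic number as my base and go through the kinds of energy one at a time. Zero-point energy is the next term. I write down a barrier in electronic energy with zero-point energy above the minimum at the reactant end of the path at ωB97M-V/def2-TZVP//B3LYP-D3(BJ)/def2-SVP in the gas phase that comes to 8.6 kcal/mol. Enthalpy comes next, with a barrier in enthalpy above the minimum at the reactant end of the path at ωB97M-V/def2-TZVP//B3LYP-D3(BJ)/def2-SVP in the gas phase that comes to 8.0 kcal/mol.

The free energy of activation is the free-energy difference between the saddle point and the reactant minimum, the quantity that enters a rate through transition-state theory. I commit to a barrier in free energy (harmonic, 1 atm) above the minimum at the reactant end of the path at ωB97M-V/def2-TZVP//B3LYP-D3(BJ)/def2-SVP in the gas phase that comes to 9.9 kcal/mol. Treating the low modes after Grimme gives a barrier in free energy (low modes after Grimme, 1 atm) above the minimum at the reactant end of the path at ωB97M-V/def2-TZVP//B3LYP-D3(BJ)/def2-SVP in the gas phase that comes to 9.5 kcal/mol.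

Then I change the standard state. The harmonic treatment has a barrier in free energy (harmonic, 1 M) above the minimum at the reactant end of the path at ωB97M-V/def2-TZVP//B3LYP-D3(BJ)/def2-SVP in the gas phase that comes to 9.9 kcal/mol. The Grimme treatment has a barrier in free energy (low modes after Grimme, 1 M) above the minimum at the reactant end of the path at ωB97M-V/def2-TZVP//B3LYP-D3(BJ)/def2-SVP in the gas phase that comes to 9.5 kcal/mol.

Where does the step lead? I note a reaction energy in electronic energy between the minima at the two ends of the path at B3LYP-D3(BJ)/def2-SVP in the gas phase that comes to -21.5 kcal/mol. I settle on a reaction energy in electronic energy between the minima at the two ends of the path at ωB97M-V/def2-TZVP//B3LYP-D3(BJ)/def2-SVP in the gas phase that comes to -26.6 kcal/mol. The blind forecast of -40.0 kcal/mol for the reaction energy in electronic energy between the minima at the two ends of the path at ωB97M-V/def2-TZVP//B3LYP-D3(BJ)/def2-SVP in the gas phase was 13.4 kcal/mol too low.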